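Which way round does this alkyne add to an aryl azide, and how do the two orientations compare?

Let us begin with what stands in the drawings, before any energy comes in. The azide is `Fc1ccc([N:2]=[N+:9]=[N-:1])cc1`. It holds a chain of three nitrogens: N2 carries the aryl ring with its fluorine, N9 sits in the middle, and N1 at the end carries no group at all. The alkyne is `CC(C)[C:6]#[C:8]C`. Its triple bond joins C6 and C8; C6 carries an isopropyl group and C8 carries a methyl group. The two ends of the azide differ and the two ends of the alkyne differ, so there are two ways of joining them.

In path 1 the reaction is `Fc1ccc([N:2]=[N+:9]=[N-:1])cc1.CC(C)[C:6]#[C:8]C>>CC(C)[c:6]1[n:1][n:9][n:2](-c2ccc(F)cc2)[c:8]1C`. Here N2-C8 forms and N1-C6 forms. The aryl-bearing nitrogen ends up beside the carbon with the methyl group, and the isopropyl group ends up beside the unsubstituted nitrogen.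

In path 2 the reaction is `Fc1ccc([N:2]=[N+:9]=[N-:1])cc1.CC(C)[C:6]#[C:8]C>>CC(C)[c:6]1[n:2](-c2ccc(F)cc2)[n:9][n:1][c:8]1C`. Here N2-C6 forms and N1-C8 forms. This brings the isopropyl group beside the aryl-bearing nitrogen and leaves the methyl group beside N1. Each path makes two new bonds between the same two partners and closes a ring of five atoms; what changes is which end meets which.

What would one predict from these drawings alone? The forecaster reasoned that the two alkyl groups would be nearly equivalent electronically and would give little discrimination. It reasoned that the aryl ring on N2 would press on whatever group the neighbouring alkyne carbon carried. The forecaster expected that the isopropyl group meeting that ring would raise the barrier of path 2. It reasoned that a weak electronic preference of N1 for the more substituted carbon would point the same way. The forecaster expected that path 1 would have the lower barrier.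

Here the level is ωB97M-V/def2-TZVP//B3LYP-D3(BJ)/def2-SVP in the gas phase, energies are told in electronic energy and a barrier is measured from the separated molecules, save where something else is named. On the barriers, the blind forecast that path 1 would have the lower barrier does not hold: the barrier in electronic energy above the separated molecules at ωB97M-V/def2-TZVP//B3LYP-D3(BJ)/def2-SVP in the gas phase on path 2, 20.4 kcal/mol, and that on path 1, 20.2 kcal/mol, are about the same. Set directly beside each other, the barrier in electronic energy above the separated molecules at ωB97M-V/def2-TZVP//B3LYP-D3(BJ)/def2-SVP in the gas phase of path 1 and that of path 2 lie 0.2 kcal/mol apart, which counts as about the same. Path 1 and path 2 lie too close to name a winner.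

What, then, do the two transition states look like? In each of them the reacting atoms form a ring of five atoms. We can follow each new bond along its path, and here by bond order is meant the Wiberg bond order in the IAO basis, at B3LYP-D3(BJ)/def2-SVP. Take the orientation that pairs N2 with C8 and N1 with C6. N2-C8 has made 18% of its change in bond order at the transition state of path 1, and N1-C6 has made 24% of its change in bond order. Now turn the alkyne round, pairing N2 with C6 and N1 with C8. N2-C6 has made 19% of its change in bond order at the transition state of path 2, and N1-C8 has made 25% of its change in bond order. For the position on the path, the transition state is early in both paths. The two paths are about the same in the mean share of their change in bond order that the two forming bonds have made and the synchronicity, all at the transition state.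

What still differs between the paths is the product each one reaches. The product `Cc1c(C(C)C)nnn1-c1ccc(F)cc1`, with the methyl group beside the aryl-bearing nitrogen, comes with a reaction energy on path 1 of -70.7 kcal/mol in electronic energy between the separate, relaxed molecules of the two sides at ωB97M-V/def2-TZVP//B3LYP-D3(BJ)/def2-SVP in the gas phase. The product `Cc1nnn(-c2ccc(F)cc2)c1C(C)C`, with the isopropyl group in that place, comes with a reaction energy on path 2 of -69.7 kcal/mol in electronic energy between the separate, relaxed molecules of the two sides at ωB97M-V/def2-TZVP//B3LYP-D3(BJ)/def2-SVP in the gas phase.

The geometry's own level gives a second pair of barriers: the barrier in electronic energy above the separated molecules at B3LYP-D3(BJ)/def2-SVP in the gas phase on path 2, 14.5 kcal/mol, and that on path 1, 14.2 kcal/mol, are about the same.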